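What happens, bond by bond, when this sulfide meets the chlorinated four-membered ring?

Let us begin at the reactant end of the path, with nothing but the structures in front of us. The step as drawn is `CCOC(=O)C[S:2]C.C1C[CH:3]([Cl:8])C1>>CCOC(=O)C[S@@+:2](C)[CH:3]1CCC1.[Cl-:8]`.

As drawn, from left to right, this step is a bimolecular alkylation of a sulfide by an alkyl halide to a sulfonium salt.

Read the left side of the arrow with care. One molecule, `CCOC(=O)C[S:2]C`, has its sulfur, S2, bonded to two carbons: a methyl group on one side and, on the other, a methylene group that leads on to the ethyl ester group. The other molecule, `[Cl:8][CH:3]1CCC1`, is a ring of four carbons. One of these ring carbons, C3, carries Cl8, along with one hydrogen and its two ring neighbours.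

Now read the right side. S2 is bonded to three carbons, the methyl group, the methylene group and C3 of the four-membered ring, and it carries a formal positive charge. Cl8 stands alone as chloride, with a formal negative charge. So one new bond must form, S2-C3, and one bond must break, C3-Cl8. The ester group, the methyl group and the ring itself appear unchanged on both sides of the arrow.

To follow the path we need two agreements on language. First the energies: barriers are counted from the complex of the two partners; the geometries were optimised in that medium too; unless something else is named they are given in electronic energy, in a conductor-like polarizable continuum model of acetonitrile, at B3LYP-D3(BJ)/ma-def2-SVP (with p functions on hydrogen). And for the bonds, by bond order is meant the Wiberg bond order in the IAO basis.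

Now to the path itself. Where does the transition state lie? The transition state lies at 50% of the stretch of the path in which the bonds change. What do S2-C3 and C3-Cl8 look like at that place? At 50% of the stretch of the path in which the bonds change the electronic energy at B3LYP-D3(BJ)/ma-def2-SVP (with p functions on hydrogen) in a conductor-like polarizable continuum model of acetonitrile is 22.8 kcal/mol above the complex of the two partners, with S2-C3 at 2.63 Å (bond order 0.31), C3-Cl8 at 2.60 Å (0.30). Judged by how far the bond changes have come, the transition state is central.

And how high is the barrier to that point? The calculation gives a 22.8 kcal/mol barrier in electronic energy above the complex of the two partners at B3LYP-D3(BJ)/ma-def2-SVP (with p functions on hydrogen) in a conductor-like polarizable continuum model of acetonitrile. Beside it stands a 30.7 kcal/mol barrier in electronic energy above the complex of the two partners at ωB97M-V/def2-TZVP//B3LYP-D3(BJ)/ma-def2-SVP (with p functions on hydrogen) in a conductor-like polarizable continuum model of acetonitrile. The path runs in one stage.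

Now stay with the same atoms, S2, C3 and Cl8, and step past the transition state. What stands at a point on the product side? At 97% of the stretch of the path in which the bonds change the electronic energy at B3LYP-D3(BJ)/ma-def2-SVP (with p functions on hydrogen) in a conductor-like polarizable continuum model of acetonitrile is 7.7 kcal/mol above the complex of the two partners, with S2-C3 at 2.05 Å (bond order 0.83), C3-Cl8 at 3.11 Å (0.03). At 97% of that stretch the path is not yet at its end: the energy there lies 10.4 kcal/mol above the minimum at the product end of the path. Over the step as a whole the calculation finds a -2.7 kcal/mol reaction energy in electronic energy between the minima at the two ends of the path at B3LYP-D3(BJ)/ma-def2-SVP (with p functions on hydrogen) in a conductor-like polarizable continuum model of acetonitrile.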